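In the drawn reaction `CO[B:3](OC)[CH2:6][C:2](C(F)F)=[O:5]>>CO[B:3](OC)[O:5][C:2](C(F)F)=[CH2:6]`, B3-O5 forms and B3-C6 breaks. The step drawn here, read from left to right, is a 1,3-shift of boron from carbon to oxygen in an alpha-boryl ketone. The reactant is a neutral ketone with no formal charge on any atom. Its carbonyl carbon C2 has three partners: O5 through a double bond, a difluoromethyl group through a single bond, and the methylene carbon C6 through a single bond. C6 bears two hydrogens and is joined to B3. B3 has three substituents as drawn, namely C6 and two methoxy groups, and O5 is bonded to C2 alone. The four reacting atoms lie in an open chain, B3, C6, C2, O5, with B3 and O5 at its two ends and no drawn bond between them. One bond forms and one breaks: B3-O5 is the new bond, and B3-C6 is lost. Two further bonds change their order: C6-C2 rises to a double bond, and C2-O5 drops to a single bond. The two methoxy groups stay on B3, the difluoromethyl group stays on C2, and the two hydrogens stay on C6; none of their bonds is among those that change. Reactant and product are isomers, with no atom entering or leaving. New in the product is an oxygen bridge between boron and carbon, with B3 now bearing three oxygen atoms and O5 bonded to both B3 and C2, and a terminal carbon-carbon double bond, with C6 as its methylene end. Counted from the reactant at its lowest located minimum; in this class one molecule passes through the saddle point; all at B3LYP-D3(BJ)/def2-SVP in the gas phase, the geometries and harmonic frequencies too. Zero-point energy is what a molecule's vibrations keep at absolute zero; a barrier takes in its change from starting point to saddle point. In electronic energy 32.1 kcal/mol, with zero-point energy 30.4 kcal/mol: this reaction's correction comes to -1.7 kcal/mol. Four in five of 59 counted reactions of the class show a correction from -2.0 kcal/mol to -0.1 kcal/mol, median -0.8 kcal/mol. For a further reaction of the class: its electronic barrier less 0.8 kcal/mol, margin 1.2 kcal/mol: enough in at least four of five counted reactions. What the median correction gives here, 31.3 kcal/mol, misses the computed 30.4 kcal/mol by 0.9 kcal/mol: inside the margin.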